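For the reaction `COC[C:1]1=[CH:4][C@H:3]2[CH2:7][CH2:6][C@@H:2]1[C:11](C#N)=[C:10]2C#N>>COC[c:1]1[cH:4][cH:3][c:10](C#N)[c:11](C#N)[cH:2]1.[CH2:7]=[CH2:6]`, which bonds change, and how high is the barrier?

The bonds to break are C3-C7 and C2-C6, and every other change is one of bond order between atoms already joined. As drawn, from left to right, this step is a retro-Diels-Alder loss of an alkene from a bicyclooctadiene to an arene.

The reactant `COC[C:1]1=[CH:4][C@H:3]2[CH2:7][CH2:6][C@@H:2]1[C:11](C#N)=[C:10]2C#N` has two bridgehead carbons, C2 and C3, each bearing one hydrogen, and three bridges join them. One bridge runs through C1 and C4 and holds the C4-C1 double bond; C1 bears the methoxymethyl group and C4 bears one hydrogen. Another runs through C11 and C10 and holds the C11-C10 double bond, with one cyano group on each of these two carbons. The remaining bridge is the pair of methylene carbons C6 and C7, with C6 attached to C2 and C7 attached to C3.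

The neighbours of the reacting bridgeheads therefore differ. C2 is flanked by C1, with its methoxymethyl group, and by C11, with its cyano group. C3 is flanked by C4, with its hydrogen, and by C10, with its cyano group.

As C3-C7 and C2-C6 break, C2 and C3 each lose a carbon neighbour and keep their hydrogen. C6-C7 rises to a double bond, and these two carbons leave as the alkene `C=C`. C3-C4, C3-C10, C1-C2 and C2-C11 gain double-bond character, and C4-C1 and C11-C10 give up part of theirs. What is new in the arene `COC[c:1]1[cH:4][cH:3][c:10](C#N)[c:11](C#N)[cH:2]1` is its benzene ring of six carbons, closed through C2 and C3.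

Gas phase, electronic energies, barriers from the reactant at its lowest located minimum; the geometries come from B3LYP-D3(BJ)/def2-SVP. This step's barrier reads 32.2 kcal/mol at B3LYP/def2-SVP and 31.4 kcal/mol at B3LYP-D3(BJ)/def2-SVP, a move by -0.8 kcal/mol. Among the 78 steps of its class computed alike the median move is -1.0 kcal/mol; between -1.5 kcal/mol and -0.8 kcal/mol lie eight of ten: this step lies at the upper edge of that span. Add the class's median to a barrier at B3LYP/def2-SVP: in eight of ten or more of these steps the sum lay within 0.5 kcal/mol of the barrier at B3LYP-D3(BJ)/def2-SVP; on a next step of the class allow for as much. For this step the sum is 31.2 kcal/mol and the barrier at B3LYP-D3(BJ)/def2-SVP 31.4 kcal/mol: 0.2 kcal/mol apart, within the allowance.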